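The ethoxy member: `CCO/[C:2]([C:6](CC)=[O:1])=[C:7](\C)[O:9][C:4](C)=O>>CCO/[C:2](=[C:6](\CC)[O:1][C:4](C)=O)[C:7](C)=[O:9]`. The difluoromethyl member: `CC[C:6](=[O:1])/[C:2](C(F)F)=[C:7](/C)[O:9][C:4](C)=O>>CC/[C:6]([O:1][C:4](C)=O)=[C:2](\C(F)F)[C:7](C)=[O:9]`.

As drawn, from left to right, either reaction is a 1,5-shift of an acyl group between the two oxygens of an enol ester of a 1,3-dicarbonyl compound.

Common to the ethoxy member and the difluoromethyl member is the whole reacting frame. Each reactant is an enol acetate: the acetyl carbon C4, carrying a methyl group and a carbonyl oxygen, is bonded to O9, and O9 sits on C7, which also carries a methyl group. C7 is doubly bonded to C2, and C2 is bonded to the ketone carbon C6, which carries an ethyl group and is doubly bonded to O1. In both reactions the O1-C4 bond forms and the O9-C4 bond breaks. Among the drawn bonds of the chain, C2-C7 drops to a single bond, C6-C2 rises to a double bond, C7-O9 rises to a double bond, and O1-C6 drops to a single bond. The one group that is changed stands on C2: an ethoxy group, bonded through its oxygen, in the ethoxy member, and a difluoromethyl group, bonded through its carbon, in the difluoromethyl member. C2 is neither end of the bond that forms or of the bond that breaks; it lies next to C6 and C7, the carbons that carry O1 and O9. Each product is again an enol acetate, with the acetyl group on O1, the ethyl group on the enol carbon C6, and C7 now a ketone carbon bearing its methyl group.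

Which barrier is the lower is said only for gaps over 1.0 kcal/mol; the numbers compared are electronic energies at B3LYP-D3(BJ)/def2-SVP; the two barriers have the same kind of zero: the reactant at its lowest located minimum; both media use one set of geometries, optimised in the gas phase.

In the gas phase the barrier is 14.0 kcal/mol for the ethoxy member and 11.2 kcal/mol for the difluoromethyl member; between the two lies a gap of 2.8 kcal/mol, the difluoromethyl member being the lower.

The ethoxy member's barrier stands at 14.3 kcal/mol and the difluoromethyl member's at 11.3 kcal/mol in a conductor-like polarizable continuum model of toluene; the gap is 3.0 kcal/mol, and the lower barrier is the difluoromethyl member's.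

Set against the gas phase, the conductor-like model of toluene moves the ethoxy member's barrier by +0.3 kcal/mol and the difluoromethyl member's by +0.1 kcal/mol; the gap, the difluoromethyl member's barrier less the ethoxy member's, goes from -2.8 kcal/mol to -3.0 kcal/mol: a move of 0.2 kcal/mol.

Over 311 counted pairs, made of 235 reactions of this class, 0.3 kcal/mol is the median size of a barrier's move and 0.2 kcal/mol that of a gap's; eight of ten gaps move by 0.5 kcal/mol or less; counted over the 175 pairs whose gap is called in the gas phase: the same order in the conductor-like model of toluene in 158, the other order in none, too close to call in 17; the count takes in this pair too.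

For a further pair of this class, carry the gap over from the gas phase to the conductor-like model of toluene unchanged and allow 0.5 kcal/mol, which covers eight cases of ten; against a gap's 0.2 kcal/mol, a barrier's own median move is 0.3 kcal/mol: more, but not twice as much; these numbers leave aside how near the continuum model comes to the truth.

Here the gap moves by 0.2 kcal/mol, which is within the allowance of 0.5 kcal/mol; the pair's order holds: the difluoromethyl member has the lower barrier in the gas phase and in the conductor-like model of toluene.

How often such an estimate holds was counted on some computed cases of the class; for further cases it may hold less often.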